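Student: When these two molecules close up into a ring, where on the way does the top of the climb lie, and what do the two new bonds look like there?

Tutor: Let us begin with what the drawings show. One partner is `[CH:4]#[N+:8][O-:9]`, a chain of three heavy atoms. C4 carries a hydrogen and is drawn with a triple bond to N8. N8 bears a formal positive charge, and O9 at the other end bears a formal negative one. The other partner is `C[C:7](C)=[CH:3]Cl`, an alkene. Its carbon C7 carries two methyl groups, while C3 carries a chlorine and a hydrogen. The two alkene ends are therefore differently substituted.

Now look at the product, `C[C:7]1(C)[O:9][N:8]=[CH:4][C@H:3]1Cl`. C4 is joined to C3, and O9 is joined to C7, so a ring has closed. Two bonds form: C4-C3 is a new bond between carbons, and O9-C7 is a new bond between oxygen and the carbon with the two methyl groups. Inside the partners, C4-N8 drops to a double bond and C3-C7 drops to a single bond. The chlorine ends up on a ring carbon next to the carbon of the carbon-nitrogen double bond, and the two methyl groups sit on the ring carbon next to oxygen. At the transition state the reacting atoms form a ring of five atoms.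

That leaves your questions open. Where does the transition state lie along the path? How long are the two new bonds there? How high is the climb? And does the whole change run in one stage or in two?

Two conventions are needed for the walk. For the bonds, by bond order is meant the Wiberg bond order in the IAO basis, by charge the IAO charge. For the energies, unless something else is named, an energy here is an electronic energy at B3LYP-D3(BJ)/def2-SVP in the gas phase, and a barrier is counted from the complex of the two partners.

We start at the reactant end and watch the two gaps, the one between C4 and C3 and the one between O9 and C7. The calculation finds that 26% into the stretch of the path in which the bonds change, the electronic energy at B3LYP-D3(BJ)/def2-SVP in the gas phase stands at 19.1 kcal/mol above the complex of the two partners; C4-C3 is 2.20 Å long (bond order 0.29), O9-C7 is 2.42 Å long (0.18). As for the saddle point itself, the transition state comes at 27% of the stretch of the path in which the bonds change. In terms of progress, judged by how far the bond changes have come, the transition state is early.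

The height of the climb comes out as a barrier of 19.1 kcal/mol in electronic energy above the complex of the two partners at B3LYP-D3(BJ)/def2-SVP in the gas phase. Beside it stands a second evaluation on the same geometries, with a barrier of 21.1 kcal/mol in electronic energy above the complex of the two partners at ωB97M-V/def2-TZVP//B3LYP-D3(BJ)/def2-SVP in the gas phase.

Past the top, keep your eye on each new bond in turn. In the computed path, C4-C3 reaches half of its change at 39% of the stretch of the path in which the bonds change. For the other contact, O9-C7 reaches half of its change at 53% of that stretch. On the matter of stages, along the path the bonds change in one stage.

What remains is the product end, where the thing to look at is again the two lengths and the energy. There, 96% into the stretch of the path in which the bonds change, the electronic energy at B3LYP-D3(BJ)/def2-SVP in the gas phase stands at 28.0 kcal/mol below the complex of the two partners; C4-C3 is 1.51 Å long (bond order 1.00), O9-C7 is 1.69 Å long (0.77).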